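On the board we have `N[CH-:1]/[NH+:5]=[N:2]\[CH2:7][CH3:6]>>N[CH:1]([NH:5][N:2]=[CH2:7])[CH3:6]`. On the left, C1 carries an amino group and a formal negative charge, and it is bonded to N5, which bears one hydrogen and a formal positive charge. N5 is doubly bonded to N2, and N2 carries an ethyl group: C7 is its methylene carbon and C6 its methyl carbon. On the right, C6 sits on C1 and C7 is a methylene end on N2. So the methyl group has moved from C7 to C1, and the two carbons are linked through N5 and N2. We can read off that the new bond C1-C6 forms, that C6-C7 breaks, that N5-N2 drops to a single bond, and that C7-N2 rises to a double bond.

What do we want to ask of the saddle point? How long are the two bonds that carry the methyl group? The optimised structure has lengths of 2.31 Å for C1-C6 and 2.13 Å for C6-C7 at the transition state. For scale, we set beside these C6-C7 at 1.54 Å at the reactant end of the path and C1-C6 at 1.53 Å at the product end of the path.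

Here charges are IAO charges and bond orders are Wiberg bond orders in the IAO basis, at B3LYP-D3(BJ)/def2-SVP. How far has each bond come? C1-C6 has covered 38% of the way to its product bond order at the transition state, and C6-C7 has covered 53% of the way to its product bond order. What becomes of C1-N5, drawn single on both sides? The transition state has a C1-N5 bond order of 1.25, and beside it stands a C7-N2 bond order of 1.51. Where between the two ends do we stand? On average the two forming and breaking bonds stand at 46% of their change in bond order, and this is a central transition state. Does the path break into parts? Along the path the bonds change in one stage, with a synchronicity of 0.84 at the transition state.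

Which way does charge run as the methyl carbon passes from C7 to C1? The migrating carbon C6 shows -0.40 e on C6 at the reactant end of the path and -0.51 e on C6 at the transition state. The receiving carbon C1 shows -0.06 e on C1 at the reactant end of the path and 0.04 e on C1 at the transition state.

How high is the climb to this point? We take one convention: unless something else is named, an energy here is an electronic energy at ωB97M-V/def2-TZVP on geometries from B3LYP-D3(BJ)/def2-SVP in the gas phase, and a barrier is counted from the minimum at the reactant end of the path. The calculation gives a 46.5 kcal/mol barrier in electronic energy above the minimum at the reactant end of the path at ωB97M-V/def2-TZVP//B3LYP-D3(BJ)/def2-SVP in the gas phase. And where does the step end? It ends with a -25.4 kcal/mol reaction energy in electronic energy between the minima at the two ends of the path at ωB97M-V/def2-TZVP//B3LYP-D3(BJ)/def2-SVP in the gas phase.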